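Trust nothing that cannot be read off the drawing, and start at the reactant end of the path, with two separate molecules. The first is `[CH:1]#[N+:9][CH2-:3]`. Its atoms C1, N9 and C3 form a chain of three, with a formal positive charge on N9 and a formal negative charge on C3. The second is `CC(=O)OC[C:2]1=[CH:7]CCC1`. It carries a five-membered ring and a side chain with an ester group. C2 and C7 are the two ring atoms joined by the double bond. C2 bears the methylene that links the ring to the ester group, and C7 bears a hydrogen. The drawing ends at `CC(=O)OC[C@@:2]12CCC[C@@H:7]1[CH:1]=[N:9][CH2:3]2`, which holds two five-membered rings that share one bond. As drawn, from left to right, this step is a 1,3-dipolar cycloaddition of a nitrile ylide to an alkene.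

Compare the two sides atom by atom. C1 has a new bond to C7, and C3 has a new bond to C2: C1-C7 forms and C3-C2 forms. These are the two bonds that must be made, and C1, N9, C3, C2 and C7 make up the new ring. C7-C2 drops to a single bond, and C1-N9 drops from a triple to a double bond. N9 stays bonded to C3 on both sides of the drawing, and the drawn charges on N9 and C3 are gone.

A sceptic wants the terms pinned down before any figure is accepted. By bond order is meant the Wiberg bond order in the IAO basis, by charge the IAO charge. Unless something else is named, an energy here is an electronic energy at B3LYP-D3(BJ)/def2-SVP in the gas phase and a barrier is counted from the complex of the two partners.

Where on the path does the transition state lie? The transition state lies at 30% of the stretch of the path in which the bonds change. What separates C1 from C7 and C3 from C2 at that place, and what does it cost? 30% into the stretch of the path in which the bonds change, the electronic energy at B3LYP-D3(BJ)/def2-SVP in the gas phase stands at 7.9 kcal/mol above the complex of the two partners; C1-C7 is 2.38 Å long (bond order 0.25), C3-C2 is 2.54 Å long (0.21).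

How high is the barrier, once it is named as such? The calculation gives a 7.9 kcal/mol barrier at B3LYP-D3(BJ)/def2-SVP in the gas phase, in electronic energy, above the complex of the two partners. Beside it stands a 10.3 kcal/mol barrier at ωB97M-V/def2-TZVP//B3LYP-D3(BJ)/def2-SVP in the gas phase, in electronic energy, above the complex of the two partners.

How far through their change in bond order have the two forming bonds come at this transition state, and does that count as early? At the transition state the two forming bonds stand, on average, at 23% of their change in bond order; under 40% counts as early and over 60% as late, so it is early; the per cent of the stretch measures something else, the place on the way. Along the path the bonds change in one stage.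

Look again at C7 and C2, the atoms that each take on a new partner. Do C1-C7 and C3-C2 look like bonds yet, further along the stretch? 97% into the stretch of the path in which the bonds change, the electronic energy at B3LYP-D3(BJ)/def2-SVP in the gas phase stands at 52.8 kcal/mol below the complex of the two partners; C1-C7 is 1.61 Å long (bond order 0.96), C3-C2 is 1.81 Å long (0.88). Take care: at 97% of that stretch the path is not yet at its end: the energy there lies 14.9 kcal/mol above the minimum at the product end of the path. The calculation gives a -67.7 kcal/mol reaction energy at B3LYP-D3(BJ)/def2-SVP in the gas phase, in electronic energy, between the minima at the two ends of the path.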